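`C[C:9]([C:5](N)=[C:1](N)N)=[C:7](C)C`

Ring closure notes, reading the groups off the drawing before anything else. The chain has four carbons in a row: C7, C9, C5, C1. C1 carries two amino groups and C5 carries one. C7 carries two methyl groups and C9 carries one. Every one of the four chain carbons has a substituent, and none of them has a hydrogen. So amino groups sit at the C1 end of the chain and methyl groups at the C7 end. Double bonds are drawn between C7 and C9 and between C5 and C1.

The reaction as drawn: `C[C:9]([C:5](N)=[C:1](N)N)=[C:7](C)C>>C[C:9]1=[C:5](N)[C:1](N)(N)[C:7]1(C)C`

Now read the two sides against each other. C1 and C7, the two ends of the chain, are joined on the right, so a ring closes. C1-C7 is the new bond, the one bond that forms, and nothing breaks. C5-C9 rises to a double bond. C5-C1 drops to a single bond, and C9-C7 drops to a single bond. The ring as drawn has four members: C1, C5, C9 and C7. On the right, C1 still has its two amino groups and C7 still has its two methyl groups. The nitrogens and the methyl carbons stay off the list of changing bonds.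

The forecaster assumed a thermal four-electron electrocyclic closure of the diene. The forecaster expected no intermediate and a single concerted stage through one transition state. The forecaster reasoned that closing the ring would seat C1 and C7 next to each other as saturated centres and would give up the conjugation of the amino groups with the diene. The forecaster argued that donor groups on the ring should make opening easy and that the closure should be correspondingly uphill and slow. The forecaster expected a late transition state. It reasoned that the barrier would be an intrinsic electrocyclic barrier stacked on top of that uphill energy.

What should I watch along the path? The gap between C1 and C7. Conventions for these notes: the level is B3LYP-D3(BJ)/def2-SVP in the gas phase and the energies are given in electronic energy, unless something else is named; a barrier is counted from the minimum at the reactant end of the path. Bond talk next: the bond orders are of Wiberg's kind, in the IAO basis.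

Take C1 and C7 on the climb. 1% into the stretch of the path in which the bonds change, the electronic energy at B3LYP-D3(BJ)/def2-SVP in the gas phase stands at 17.8 kcal/mol above the minimum at the reactant end of the path; C1-C7 is 2.78 Å long (bond order 0.08).

Then the top. Where does the transition state lie? The transition state lies at 58% of the stretch of the path in which the bonds change. Look at the same two atoms there: 58% into the stretch of the path in which the bonds change, the electronic energy at B3LYP-D3(BJ)/def2-SVP in the gas phase stands at 38.8 kcal/mol above the minimum at the reactant end of the path; C1-C7 is 2.26 Å long (bond order 0.40).

The point at 58% of that stretch is not the path's end: its energy stands 28.9 kcal/mol above the minimum at the product end of the path. The step comes with a reaction energy of 9.9 kcal/mol in electronic energy between the minima at the two ends of the path at B3LYP-D3(BJ)/def2-SVP in the gas phase.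

How high is that saddle point? The climb comes out as a barrier of 38.8 kcal/mol in electronic energy above the minimum at the reactant end of the path at B3LYP-D3(BJ)/def2-SVP in the gas phase. Beside it stands a barrier of 41.4 kcal/mol in electronic energy above the minimum at the reactant end of the path at ωB97M-V/def2-TZVP//B3LYP-D3(BJ)/def2-SVP in the gas phase. On the height, the blind forecast of 36.0 kcal/mol for the barrier in electronic energy above the minimum at the reactant end of the path at B3LYP-D3(BJ)/def2-SVP in the gas phase lies 2.8 kcal/mol under the calculated value.

How far along is the new bond? C1-C7 is half changed at 63% of the stretch of the path in which the bonds change. For the place of the saddle point, the blind forecast that the transition state would be late does not hold: judged by how far the bond changes have come, the transition state is central. The forecast that the path would run in one stage holds: along the path the bonds change in one stage.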